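Which bonds have to be made and broken here, by their atom labels? Read them off `COC(=O)CC(C)(C)[C:6]#[CH:9].C[S:4][OH:1]>>COC(=O)CC(C)(C)[C:6](=[CH2:9])[S@@:4](C)=[O:1]`. As drawn, from left to right, this step is a syn addition of a sulfenic acid to an alkyne over five centres, giving the vinyl sulfoxide. What do you find? Two bonds form, C9-H1 and C6-S4, and one breaks, O1-H1. C9-C6, a triple bond in the alkyne, drops to a double bond in the product.

Who are the partners? The alkyne is a methyl ester: a methoxy group on the carbonyl carbon, then a methylene group, then a carbon bearing two methyl groups, and that carbon is bonded to C6. You can see that C6 is the internal alkyne carbon, while C9 is the terminal one and bears a hydrogen of its own. In the sulfenic acid, a methyl group sits on S4, S4 is bonded to O1, and O1 bears H1.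

What is new in the product? C6 now bears S4, and C9 bears the former H1 as its second hydrogen. S4, a stereocentre as drawn, carries the methyl group, C6 and O1, with the sulfur-oxygen bond drawn double.

In the steps of this class two molecules meet at the saddle point; either barrier is a height above the separated molecules; energies, harmonic frequencies and geometries are from B3LYP-D3(BJ)/def2-SVP, gas phase. The zero-point energy is the vibrational energy left at absolute zero; the saddle point's share less the starting point's is added to the electronic barrier. A correction of -1.3 kcal/mol leads from this step's barrier of 5.0 kcal/mol in electronic energy to 3.7 kcal/mol with zero-point energy. The corrections of 338 counted steps of the class have a median of -1.3 kcal/mol; four fifths lie from -1.6 kcal/mol to -0.7 kcal/mol; the step told here lies inside that range. An estimate for a further step of the class: its electronic barrier with 1.3 kcal/mol taken off, give or take 0.6 kcal/mol; at least four counted steps in five bear that out. Here: 3.7 kcal/mol with the median correction, 3.7 kcal/mol by the calculation: 0.0 kcal/mol apart, inside the margin. With the geometries unchanged, a better level, ωB97M-V/def2-TZVP, gives this step an electronic barrier of 12.8 kcal/mol.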